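In `COC(=O)C[C:9]1=[CH:4][C@H:6]([SiH3:8])[CH:1]=[CH:2]1>>COC(=O)C[C:9]1=[CH:2][C@@H:1]([SiH3:8])[CH:6]=[CH:4]1`, the bond Si8-C1 forms and the bond Si8-C6 breaks. Both sides of the drawing carry a five-membered carbon ring with the same two substituents. The silyl group leaves C6 for the neighbouring ring atom C1, and the side chain with the ester group stays on C9. In the same step, C1-C2 drops to a single bond, C9-C4 drops to a single bond, C6-C4 rises to a double bond, and C2-C9 rises to a double bond. The step drawn here, read from left to right, is a [1,5]-sigmatropic shift of a silyl group around a cyclopentadiene ring.

This step passes through one saddle point, yet "the barrier" of that saddle point can be quoted as several numbers. How high is the climb from the reactant? What happens to the number when the kind of energy changes, and what happens when the level of theory changes?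

Throughout this discussion, barriers are counted from the reactant at its lowest located minimum; unless something else is named they are given in electronic energy, in the gas phase, at ωB97M-V/def2-TZVP//B3LYP-D3(BJ)/def2-SVP. For the passage of the silyl group from C6 to C1, the calculation finds a barrier of 12.7 kcal/mol in electronic energy above the reactant at its lowest located minimum at ωB97M-V/def2-TZVP//B3LYP-D3(BJ)/def2-SVP in the gas phase.

The kind of energy comes next, starting from that bare electronic energy. With zero-point energy included, the step has a barrier of 12.6 kcal/mol in electronic energy with zero-point energy above the reactant at its lowest located minimum at ωB97M-V/def2-TZVP//B3LYP-D3(BJ)/def2-SVP in the gas phase. The enthalpy of activation is the enthalpy of the saddle point minus that of the reactant, which carries thermal corrections on top of the electronic energy and the zero-point energy. For this step the calculation reports a barrier of 12.1 kcal/mol in enthalpy above the reactant at its lowest located minimum at ωB97M-V/def2-TZVP//B3LYP-D3(BJ)/def2-SVP in the gas phase. Turning to free energy, the same saddle point stands at a barrier of 13.6 kcal/mol in free energy (harmonic, 1 atm) above the reactant at its lowest located minimum at ωB97M-V/def2-TZVP//B3LYP-D3(BJ)/def2-SVP in the gas phase. The treatment of the low modes gives a barrier of 13.4 kcal/mol in free energy (low modes after Grimme, 1 atm) above the reactant at its lowest located minimum at ωB97M-V/def2-TZVP//B3LYP-D3(BJ)/def2-SVP in the gas phase. A change of standard state gives a barrier of 13.6 kcal/mol in free energy (harmonic, 1 M) above the reactant at its lowest located minimum at ωB97M-V/def2-TZVP//B3LYP-D3(BJ)/def2-SVP in the gas phase. With the low modes after Grimme, that standard state carries a barrier of 13.4 kcal/mol in free energy (low modes after Grimme, 1 M) above the reactant at its lowest located minimum at ωB97M-V/def2-TZVP//B3LYP-D3(BJ)/def2-SVP in the gas phase. The same comparison can also be stated as shifts: going from electronic energy to enthalpy at B3LYP-D3(BJ)/def2-SVP in the gas phase moves the barrier, counted from the reactant at its lowest located minimum, by 0.6 kcal/mol, which counts as about the same. Likewise, going from electronic energy to free energy (harmonic, 1 atm) at B3LYP-D3(BJ)/def2-SVP in the gas phase moves the barrier, counted from the reactant at its lowest located minimum, by 0.9 kcal/mol, which counts as about the same.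

The structures now stay fixed, and only the method that assigns them an electronic energy varies. How far does the number move on these same geometries? The barrier in electronic energy above the reactant at its lowest located minimum in the gas phase, always with the saddle point and the minima on both sides as optimised at B3LYP-D3(BJ)/def2-SVP, comes to 14.0 kcal/mol at B3LYP-D3(BJ)/def2-SVP, 12.0 kcal/mol at M06-2X/6-31G(d), 13.9 kcal/mol at ωB97X-D/def2-SVP, 13.5 kcal/mol at ωB97X-D/def2-TZVP and 12.7 kcal/mol at ωB97M-V/def2-TZVP. Set against the level of the geometries, in electronic energy in the gas phase, the change from B3LYP-D3(BJ)/def2-SVP to M06-2X/6-31G(d)//B3LYP-D3(BJ)/def2-SVP lowers the barrier, counted from the reactant at its lowest located minimum, by 2.0 kcal/mol. Next in the series, in electronic energy in the gas phase, the change from B3LYP-D3(BJ)/def2-SVP to ωB97X-D/def2-SVP//B3LYP-D3(BJ)/def2-SVP moves the barrier, counted from the reactant at its lowest located minimum, by 0.1 kcal/mol, which counts as about the same. Then, in electronic energy in the gas phase, the change from B3LYP-D3(BJ)/def2-SVP to ωB97X-D/def2-TZVP//B3LYP-D3(BJ)/def2-SVP moves the barrier, counted from the reactant at its lowest located minimum, by 0.5 kcal/mol, which counts as about the same.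

Where does the step lead, once C1 carries the silyl group? The path has a reaction energy in electronic energy between the minima at the two ends of the path at B3LYP-D3(BJ)/def2-SVP in the gas phase that comes to 0.0 kcal/mol. It also has a reaction energy in electronic energy between the minima at the two ends of the path at ωB97M-V/def2-TZVP//B3LYP-D3(BJ)/def2-SVP in the gas phase that comes to -0.2 kcal/mol.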